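`c1ccc([C:3]([CH:6]=[C:7]=[O:1])=[O:4])cc1.CCC[CH:2]=[O:9]>>CCC[C@H:2]1[O:4][C:3](c2ccccc2)=[CH:6][C:7](=[O:1])[O:9]1`

`CC(C)O[C:3](=[O:4])[CH:6]=[C:7]=[O:1].CCC[CH:2]=[O:9]>>CCC[C@@H:2]1[O:4][C:3](OC(C)C)=[CH:6][C:7](=[O:1])[O:9]1`

One class holds both reactions shown: taken from left to right as drawn, either one is a [4+2] cycloaddition of an alpha-oxoketene with a carbonyl compound to a 1,3-dioxin-4-one.

Same in both: butanal stands on the left-hand side, with its carbonyl carbon C2 and carbonyl oxygen O9, and its partner there is an alpha-oxoketene, a chain that runs O4, C3, C6, C7, O1. The right-hand side of each holds one molecule, a six-membered ring running C2, O4, C3, C6, C7, O9 and back to C2, with O1 on C7 outside the ring. Two bonds are new on the right-hand side, O4-C2 and C7-O9, the same two in the phenyl member and the isopropoxy member. O4-C3 drops to a single bond, C2-O9 drops to a single bond, C6-C7 drops to a single bond, and C3-C6 rises to a double bond. No pair of atoms comes apart: every pair bonded on the left-hand side is still bonded on the right-hand side.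

The one group that changes is the one on C3: a phenyl ring in the phenyl member, an isopropoxy group, attached through its oxygen, in the isopropoxy member. On the left-hand side it stands on the carbonyl carbon that holds O4 and is bonded to C6. On the right-hand side it stands on the ring at C3, now between O4 and the double bond to C6. Either way it sits directly on an atom whose bonds change. O4, the oxygen of the new bond to C2, is one bond from C3; C7, the carbon of the new bond to O9, is two bonds from C3, by way of C6.

The structures of reactants and products were optimised once, at B3LYP-D3(BJ)/def2-SVP, and both levels use them; reaction energies are ranked with their signs, the more negative being the lower, and not ranked at 1.0 kcal/mol or less apart; gas phase and electronic energy are common to the four reaction energies; a reaction energy is, for both members, the difference between the separate, relaxed molecules of the two sides, left-hand side subtracted from right-hand side.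

At B3LYP-D3(BJ)/def2-SVP, -34.1 kcal/mol is computed as the reaction energy of the phenyl member, -19.6 kcal/mol as that of the isopropoxy member; the difference comes to 14.5 kcal/mol, and the lower value belongs to the phenyl member.

Taken at B3LYP-D3(BJ)/def2-TZVP, the reaction energy is -27.5 kcal/mol in the phenyl member's case and -12.7 kcal/mol in the isopropoxy member's: a difference of 14.8 kcal/mol, and the phenyl member lies lower.

The difference, the isopropoxy member's reaction energy less the phenyl member's, is itself a reaction energy: that of a formal exchange, the isopropoxy member's reaction run forwards and the phenyl member's run backwards.

As the level changes, the phenyl member's reaction energy shifts by +6.6 kcal/mol, the isopropoxy member's by +6.9 kcal/mol; the difference was +14.5 kcal/mol and becomes +14.8 kcal/mol: a change of 0.3 kcal/mol.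

The count for this class covers 828 pairs built from 470 reactions: the median shift of a reaction energy is 7.5 kcal/mol in size, the median change of a difference 0.5 kcal/mol; eight in ten differences change by 1.0 kcal/mol or less; ranking is possible at B3LYP-D3(BJ)/def2-SVP for 555 pairs: at B3LYP-D3(BJ)/def2-TZVP the ranking comes out the same in 506, opposite in none, too close to call in 49; this pair is one of the pairs counted for the class.

On a further pair from this class, carry the difference at B3LYP-D3(BJ)/def2-SVP over unchanged; eight times out of ten the difference at B3LYP-D3(BJ)/def2-TZVP lies within 1.0 kcal/mol of that; of the 555 ranked pairs the ranking survives in 506; for a single reaction energy the median shift is 7.5 kcal/mol: at least twice a difference's 0.5 kcal/mol; what is measured is the change of level, not the error of either level.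

The rule, applied to this pair, misses by 0.3 kcal/mol, within the 1.0 kcal/mol allowed; and the phenyl member keeps the lower reaction energy from B3LYP-D3(BJ)/def2-SVP to B3LYP-D3(BJ)/def2-TZVP.

How often such an estimate holds was counted on some computed cases of the class; for further cases it may hold less often.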